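`[CH:2]#[N+:8][NH-:1].Fc1c(F)c(F)c([C:4]#[CH:3])c(F)c1F>>Fc1c(F)c(F)c(-[c:4]2[nH:1][n:8][cH:2][cH:3]2)c(F)c1F`

`[CH:2]#[N+:8][NH-:1].Brc1ccc([C:4]#[CH:3])cc1>>Brc1ccc(-[c:4]2[nH:1][n:8][cH:2][cH:3]2)cc1`

The two reactions drawn here belong to one class: read from left to right, each is a 1,3-dipolar cycloaddition of a nitrile imine to an alkyne.

The single change between the two structures is the aryl group on C4 of the alkyne. In the pentafluorophenyl member, this group is a six-membered carbon ring with a fluorine atom on each of the five ring carbons that are not joined to C4. In the 4-bromophenyl member, the six-membered ring carries one bromine atom, on the ring carbon opposite the one joined to C4, and four hydrogen atoms. Each alkyne is terminal: a triple bond joins C3, which carries a hydrogen atom, to C4, which carries the aryl group. The other reactant is the same in both members, the parent nitrile imine, a chain of three heavy atoms. Its C2 carries a hydrogen atom and is triple-bonded to N8, which bears the formal positive charge; N8 is singly bonded to N1, which carries a hydrogen atom and the formal negative charge. In both members two bonds form: C2-C3 joins the carbon end of the nitrile imine to the terminal alkyne carbon, and N1-C4 joins its nitrogen end to the alkyne carbon that bears the aryl group. No bond breaks in the drawings. The varied group sits directly on a reacting atom, C4, which gains a bond to N1. Each product is a pyrazole, its five-membered ring running through C4, N1, N8, C2 and C3, with a hydrogen atom on N1 and the aryl group on C4.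

The level B3LYP-D3(BJ)/def2-SVP and the gas phase apply to every barrier here; at 1.0 kcal/mol or less a gap counts as too close to call; both kinds of energy rest on the geometries computed at B3LYP-D3(BJ)/def2-SVP, and the harmonic frequencies are computed there too; for either member a barrier is the height above the separated molecules; 298.15 K and 1 atm, ideal gas, are the conditions of the free energies; from two separated molecules a barrier in free energy also counts the free motion that is lost when the two move as one at the saddle point, which the electronic energy leaves out. The pentafluorophenyl member's barrier stands at 3.7 kcal/mol and the 4-bromophenyl member's at 5.3 kcal/mol in electronic energy: the pentafluorophenyl member has the lower barrier, by 1.6 kcal/mol. In free energy, the pentafluorophenyl member has a barrier of 15.6 kcal/mol and the 4-bromophenyl member one of 16.7 kcal/mol, a gap of 1.1 kcal/mol with the pentafluorophenyl member as the lower. The barriers move by +11.9 kcal/mol for the pentafluorophenyl member and by +11.4 kcal/mol for the 4-bromophenyl member between electronic energy and free energy; with its sign, as the 4-bromophenyl member's barrier less the pentafluorophenyl member's, the gap reads +1.6 kcal/mol and then +1.1 kcal/mol: a move of 0.5 kcal/mol. Across 83 counted pairs of 97 reactions in this class, the sizes of the moves have these medians: 11.9 kcal/mol for a barrier, 0.5 kcal/mol for a gap; for eight of ten gaps the move is 0.8 kcal/mol or less; where the gap is called in electronic energy, in 36 pairs, the order holds in free energy in 27, turns in none and is too close to call in 9; this pair is one of those counted. If a further pair of this class is in question, what the gap is in electronic energy serves as the estimate in free energy, and eight of ten stay within 0.8 kcal/mol of that; against a gap's 0.5 kcal/mol, a barrier's own median move is 11.9 kcal/mol: twice as much or more; the 0.8 kcal/mol comes from the spread of the gaps' moves and says nothing of the error of the harmonic treatment. This pair's own move of the gap, 0.5 kcal/mol, lies within the 0.8 kcal/mol that covers eight cases of ten; and the order stands: the lower barrier is the pentafluorophenyl member's in electronic energy and in free energy.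

How often such an estimate holds was counted on some computed cases of the class; for further cases it may hold less often.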